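Question: for the fragmentation `C/[CH:1]=[N:2]\[C:4](C)(O)[CH2:5][OH:3]>>C[CH2:1]/[N:2]=[C:4](/C)O.[O:3]=[CH2:5]`, how high is the barrier, and how does that number differ from one level of theory to another?

Answer. C1-H3 forms. O3-H3 breaks, and C4-C5 breaks. These changes turn the reactant `C/[CH:1]=[N:2]\[C:4](C)(O)[CH2:5][OH:3]` into two molecules, `C[CH2:1]/[N:2]=[C:4](/C)O` and `[O:3]=[CH2:5]`. In the reactant, O3 carries H3 and is bonded to C5; C5 is bonded to C4, C4 to N2, and N2 is doubly bonded to C1. The hydrogen H3 thus passes from the hydroxyl oxygen at one end of this chain to the imine carbon at the other end. As drawn, C5-O3 rises to a double bond, C4-N2 rises to a double bond, and C1-N2 drops to a single bond. At the saddle point the reacting atoms C1, N2, C4, C5, O3 and H3 form a ring of six atoms. C5 and O3 leave as the small carbonyl fragment, while C1, N2 and C4 stay in the other product.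

The saddle point and the minima on both sides were optimised at B3LYP-D3(BJ)/def2-SVP; the other levels are single points on those structures. What does each of them do to the barrier, and where does the barrier then stand?

A convention is needed here: what follows is electronic energy at B3LYP-D3(BJ)/def2-SVP in the gas phase wherever nothing else is named, with each barrier counted from the minimum at the reactant end of the path.

The shifts come before the barriers, one level after the other. According to the single points, going from B3LYP-D3(BJ)/def2-SVP to M06-2X/def2-TZVP//B3LYP-D3(BJ)/def2-SVP, in electronic energy in the gas phase, raises the barrier, counted from the minimum at the reactant end of the path, by 7.8 kcal/mol. For the remaining level, going from B3LYP-D3(BJ)/def2-SVP to ωB97M-V/def2-TZVP//B3LYP-D3(BJ)/def2-SVP, in electronic energy in the gas phase, raises the barrier, counted from the minimum at the reactant end of the path, by 8.8 kcal/mol.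

Now the barriers themselves, in the same order of levels: with the saddle point and the minima on both sides kept as optimised at B3LYP-D3(BJ)/def2-SVP, the barrier in electronic energy above the minimum at the reactant end of the path in the gas phase comes to 40.0 kcal/mol at B3LYP-D3(BJ)/def2-SVP, 47.8 kcal/mol at M06-2X/def2-TZVP and 48.8 kcal/mol at ωB97M-V/def2-TZVP.

What does the fragmentation cost or return between its two end points? The geometry's own level yields a reaction energy in electronic energy between the minima at the two ends of the path at B3LYP-D3(BJ)/def2-SVP in the gas phase that comes to 2.0 kcal/mol. Next stands a reaction energy in electronic energy between the minima at the two ends of the path at M06-2X/def2-TZVP//B3LYP-D3(BJ)/def2-SVP in the gas phase that comes to 5.9 kcal/mol. The remaining single points give a reaction energy in electronic energy between the minima at the two ends of the path at ωB97M-V/def2-TZVP//B3LYP-D3(BJ)/def2-SVP in the gas phase that comes to 4.6 kcal/mol.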